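On the left of `C[C:6]1=[C:10](c2cccc(C(F)(F)F)c2)[O:4][C:7](=[O:2])[C:3]1=[O:5]>>C[C:6]([C:10](c1cccc(C(F)(F)F)c1)=[O:4])=[C:3]=[O:5].[C-:7]#[O+:2]` stands a ring of five atoms: C3, C6, C10, O4 and C7. C7 carries O2 as a carbonyl oxygen and sits between the ring oxygen O4 and C3. C3 carries O5 and is the neighbour of C6, which bears the methyl group. C10 lies between C6 and O4 and bears the phenyl ring with its trifluoromethyl group.

Which bonds have to change? Two bonds break, O4-C7 and C7-C3, and C7 departs with O2 as the small molecule on the right. In the open chain that remains, C6-C10 drops to a single bond, O4-C10 rises to a double bond and C3-C6 rises to a double bond; in the departing molecule, C7-O2 rises to a triple bond. The step drawn here, read from left to right, is a loss of carbon monoxide from a furan-2,3-dione to an alpha-oxoketene.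

Two questions are open. How high is the barrier of this step, and how large is the reaction energy? And what becomes of each number at other levels? The saddle point and the minima on both sides were optimised at B3LYP-D3(BJ)/def2-SVP; every other level is a single point on those geometries.

Here energies are given in electronic energy at B3LYP-D3(BJ)/def2-SVP in the gas phase, unless something else is named, and a barrier is counted from the reactant at its lowest located minimum. For the geometry's own level, the calculation arrives at a barrier of 35.2 kcal/mol in electronic energy above the reactant at its lowest located minimum at B3LYP-D3(BJ)/def2-SVP in the gas phase. Beside it stands a reaction energy of 24.7 kcal/mol in electronic energy between the separate, relaxed molecules of the two sides at B3LYP-D3(BJ)/def2-SVP in the gas phase.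

What stands at B3LYP/def2-SVP, on the same basis set? This single point yields a barrier of 35.9 kcal/mol in electronic energy above the reactant at its lowest located minimum at B3LYP/def2-SVP//B3LYP-D3(BJ)/def2-SVP in the gas phase. The two sides are separated by a reaction energy of 21.8 kcal/mol in electronic energy between the separate, relaxed molecules of the two sides at B3LYP/def2-SVP//B3LYP-D3(BJ)/def2-SVP in the gas phase. In electronic energy in the gas phase, the change from B3LYP-D3(BJ)/def2-SVP to B3LYP/def2-SVP//B3LYP-D3(BJ)/def2-SVP moves the barrier, counted from the reactant at its lowest located minimum, by 0.7 kcal/mol, which counts as about the same.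

And at ωB97X-D/def2-SVP, again on that basis set? The step now carries a barrier of 39.3 kcal/mol in electronic energy above the reactant at its lowest located minimum at ωB97X-D/def2-SVP//B3LYP-D3(BJ)/def2-SVP in the gas phase. Its two sides show a reaction energy of 25.7 kcal/mol in electronic energy between the separate, relaxed molecules of the two sides at ωB97X-D/def2-SVP//B3LYP-D3(BJ)/def2-SVP in the gas phase. In electronic energy in the gas phase, the change from B3LYP-D3(BJ)/def2-SVP to ωB97X-D/def2-SVP//B3LYP-D3(BJ)/def2-SVP raises the barrier, counted from the reactant at its lowest located minimum, by 4.1 kcal/mol.

The next basis set belongs to M06-2X/6-31G(d). What comes out there? The saddle point stands at a barrier of 35.9 kcal/mol in electronic energy above the reactant at its lowest located minimum at M06-2X/6-31G(d)//B3LYP-D3(BJ)/def2-SVP in the gas phase. For the products the calculation has a reaction energy of 22.1 kcal/mol in electronic energy between the separate, relaxed molecules of the two sides at M06-2X/6-31G(d)//B3LYP-D3(BJ)/def2-SVP in the gas phase. In electronic energy in the gas phase, the change from B3LYP-D3(BJ)/def2-SVP to M06-2X/6-31G(d)//B3LYP-D3(BJ)/def2-SVP moves the barrier, counted from the reactant at its lowest located minimum, by 0.7 kcal/mol, which counts as about the same.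

Two levels remain, both on a triple-zeta basis set. What does PBE0-D3(BJ)/def2-TZVP give? It returns a barrier of 38.6 kcal/mol in electronic energy above the reactant at its lowest located minimum at PBE0-D3(BJ)/def2-TZVP//B3LYP-D3(BJ)/def2-SVP in the gas phase. With it comes a reaction energy of 26.7 kcal/mol in electronic energy between the separate, relaxed molecules of the two sides at PBE0-D3(BJ)/def2-TZVP//B3LYP-D3(BJ)/def2-SVP in the gas phase. In electronic energy in the gas phase, the change from B3LYP-D3(BJ)/def2-SVP to PBE0-D3(BJ)/def2-TZVP//B3LYP-D3(BJ)/def2-SVP raises the barrier, counted from the reactant at its lowest located minimum, by 3.4 kcal/mol.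

What, finally, does ωB97M-V/def2-TZVP give? The same saddle point here has a barrier of 32.7 kcal/mol in electronic energy above the reactant at its lowest located minimum at ωB97M-V/def2-TZVP//B3LYP-D3(BJ)/def2-SVP in the gas phase. The products and the reactant are then separated by a reaction energy of 16.2 kcal/mol in electronic energy between the separate, relaxed molecules of the two sides at ωB97M-V/def2-TZVP//B3LYP-D3(BJ)/def2-SVP in the gas phase. In electronic energy in the gas phase, the change from B3LYP-D3(BJ)/def2-SVP to ωB97M-V/def2-TZVP//B3LYP-D3(BJ)/def2-SVP lowers the barrier, counted from the reactant at its lowest located minimum, by 2.5 kcal/mol.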